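Note for later, and read off the drawing: the groups on and next to the reacting atoms in `C[N+:8]([C-:2](c1ccoc1)[CH:3]=[CH2:6])=[CH2:4]>>C[N:8]1[C:2](c2ccoc2)=[CH:3][CH2:6][CH2:4]1`.

The step drawn here, read from left to right, is a 1,5-electrocyclisation of a C-vinyl azomethine ylide.

The reactant is neutral overall and carries two formal charges, plus on N8 and minus on C2. N8 holds a methyl group, a double bond to the methylene carbon C4, and a single bond to C2. C2 holds two carbon groups besides N8. One is a furan ring, attached through a ring carbon that has no bond to the ring oxygen. The other is the vinyl group, with C3 double-bonded to the terminal methylene carbon C6. C3 carries one hydrogen, and C4 and C6 carry two each. So the chain runs C4, N8, C2, C3, C6: five atoms in a row, with a methylene carbon at each end. The methyl group and the furan ring stand outside that chain, and no bond inside the furan ring changes from left to right.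

Four bonds change. C4-C6 forms, joining the two methylene ends. C3-C6 drops to a single bond. N8-C4 drops to a single bond. C2-C3 rises to a double bond. No atom leaves and no hydrogen shifts, so the formula stays the same on both sides. The product is a neutral five-membered ring with one nitrogen, closed by the new C4-C6 bond. Its C2-C3 double bond lies in the ring, C2 still bears the furan ring, and N8 still bears the methyl group and no longer has a formal charge.

Counted from the reactant at its lowest located minimum: electronic energies, gas phase, geometries from B3LYP-D3(BJ)/def2-SVP throughout.

+0.4 kcal/mol: by so much this step's barrier moves from B3LYP-D3(BJ)/def2-SVP, 10.6 kcal/mol, to B3LYP-D3(BJ)/def2-TZVP, 11.0 kcal/mol.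

In its class, 93 steps computed alike, the same change comes to +0.5 kcal/mol in the median and to between +0.3 kcal/mol and +1.0 kcal/mol in eight of ten: this step lies inside that span.

The class's median move, +0.5 kcal/mol, is small: what counts on a next step of this class computed alike is the allowance: the barrier at B3LYP-D3(BJ)/def2-SVP with the median added came within 0.5 kcal/mol of the barrier at B3LYP-D3(BJ)/def2-TZVP in eight of ten or more of these steps.

This step's own sum, 11.1 kcal/mol, misses its barrier at B3LYP-D3(BJ)/def2-TZVP by 0.1 kcal/mol: within the allowance; with nothing added the two barriers lie 0.4 kcal/mol apart; this step is one of the 93 steps counted.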